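Which groups sit on the reacting atoms of `CCC(C)(C)[S@H+:8][SiH2-:7]>>CCC(C)(C)[S:8][SiH3:7]`? S8 carries a tertiary alkyl group, whose attached carbon bears two methyl groups and an ethyl group; it also carries H8 and is bonded to Si7. Besides S8, Si7 carries two hydrogens.

As drawn, from left to right, this step is a shift of a hydrogen from sulfur to silicon in the Lewis adduct of a silylene with a single thiol molecule, the second half of the insertion into the S-H bond, computed in the gas phase.

What does the drawing say about charge at these two atoms? In the reactant `CCC(C)(C)[SH+:8][SiH2-:7]`, S8 bears a formal positive charge, and its neighbour Si7 bears a formal negative charge.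

Which bonds change? The S8-H8 bond breaks, and the new Si7-H8 bond forms.

What is new in the product `CCC(C)(C)[S:8][SiH3:7]`? Si7 now has four bonds, three of them to hydrogen. S8 has two bonds and no hydrogen, and neither atom carries a formal charge.

Counted from the reactant at its lowest located minimum: electronic energies, gas phase, geometries from B3LYP-D3(BJ)/def2-SVP throughout.

From B3LYP/def2-SVP to B3LYP-D3(BJ)/def2-SVP this step's barrier goes from 18.1 kcal/mol to 18.4 kcal/mol: by +0.3 kcal/mol. The moves of 141 steps computed alike in its class have the median +0.7 kcal/mol; the middle eight tenths reach from -0.7 kcal/mol to +2.0 kcal/mol: this step lies inside that span. A median move of +0.7 kcal/mol is less than the scatter around it: the allowance counts for more than the median; take what B3LYP/def2-SVP gives for the barrier of a next step computed alike, add the class's median, and the result estimates the B3LYP-D3(BJ)/def2-SVP barrier within an allowance of 1.4 kcal/mol: for eight of ten or more of the counted steps the allowance was enough. Left as it stands, this step's 18.1 kcal/mol at B3LYP/def2-SVP lies 0.3 kcal/mol from its barrier at B3LYP-D3(BJ)/def2-SVP; the class's median added gives a sum of 18.8 kcal/mol, 0.4 kcal/mol away: within the allowance; here the barrier at B3LYP/def2-SVP taken as it is lies nearer than the sum. This step is itself among the 141 steps counted.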